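Which bonds have to be made and broken in `CO/[CH:9]=[CH:5]/[CH:2]=[CH2:7].O=C[C:3](F)=[CH2:1]>>CO[C@@H:9]1[CH:5]=[CH:2][CH2:7][C@:3](F)(C=O)[CH2:1]1`? C7-C3 forms, C9-C1 forms, and no bond is drawn as breaking outright. The drawing also moves the double bonds: C2-C5 rises to a double bond, C7-C2 drops to a single bond, C5-C9 drops to a single bond, and C3-C1 drops to a single bond. As drawn, from left to right, this step is a Diels-Alder reaction.

A sceptic asks next at which level the structures were found. The saddle point and the minima on both sides were optimised at B3LYP-D3(BJ)/def2-SVP. At that saddle point the reacting atoms form a ring of six atoms, and its shape is endo, with the aldehyde carbonyl group s-cis to the reacting C3-C1 double bond. Every other level named below is a single point on those geometries. Three things have to be known. How high is the barrier at the level of the geometry? What does each other level give for this saddle point? And how far does each of those numbers stand from the one at the level of the geometry?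

For the energies, here the level is B3LYP-D3(BJ)/def2-SVP in the gas phase, energies are told in electronic energy and a barrier is measured from the separated molecules, save where something else is named. The calculation finds an 11.9 kcal/mol barrier above the separated molecules, in electronic energy at B3LYP-D3(BJ)/def2-SVP in the gas phase. Is that number tied to its basis set? A single point with the dispersion term kept and another basis set brings an 11.6 kcal/mol barrier above the separated molecules, in electronic energy at B3LYP-D3(BJ)/6-31G(d)//B3LYP-D3(BJ)/def2-SVP in the gas phase. A third basis set brings a 15.8 kcal/mol barrier above the separated molecules, in electronic energy at B3LYP-D3(BJ)/def2-TZVP//B3LYP-D3(BJ)/def2-SVP in the gas phase. And what remains once the dispersion term is taken away? That single point comes to a 21.4 kcal/mol barrier above the separated molecules, in electronic energy at B3LYP/def2-SVP//B3LYP-D3(BJ)/def2-SVP in the gas phase. What does a different method give for this saddle point? One single point supplies a 14.0 kcal/mol barrier above the separated molecules, in electronic energy at M06-2X/6-31G(d)//B3LYP-D3(BJ)/def2-SVP in the gas phase. The other supplies a 15.4 kcal/mol barrier above the separated molecules, in electronic energy at M06-2X/6-311+G(d,p)//B3LYP-D3(BJ)/def2-SVP in the gas phase.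

A barrier is one part of the account; the energy between the two sides is another, and it needs the same check. How does it read at each level? The level of the geometry has a -39.9 kcal/mol reaction energy between the separate, relaxed molecules of the two sides, in electronic energy at B3LYP-D3(BJ)/def2-SVP in the gas phase. The two single points with other basis sets give a -40.6 kcal/mol reaction energy between the separate, relaxed molecules of the two sides, in electronic energy at B3LYP-D3(BJ)/6-31G(d)//B3LYP-D3(BJ)/def2-SVP in the gas phase and a -33.9 kcal/mol reaction energy between the separate, relaxed molecules of the two sides, in electronic energy at B3LYP-D3(BJ)/def2-TZVP//B3LYP-D3(BJ)/def2-SVP in the gas phase. The single point with the dispersion term removed gives a -32.5 kcal/mol reaction energy between the separate, relaxed molecules of the two sides, in electronic energy at B3LYP/def2-SVP//B3LYP-D3(BJ)/def2-SVP in the gas phase. The remaining two give a -46.8 kcal/mol reaction energy between the separate, relaxed molecules of the two sides, in electronic energy at M06-2X/6-31G(d)//B3LYP-D3(BJ)/def2-SVP in the gas phase and a -44.0 kcal/mol reaction energy between the separate, relaxed molecules of the two sides, in electronic energy at M06-2X/6-311+G(d,p)//B3LYP-D3(BJ)/def2-SVP in the gas phase.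

Now back to the barrier: how far does each value stand from the one at the level of the geometry? Taking the basis sets in turn, from B3LYP-D3(BJ)/def2-SVP to B3LYP-D3(BJ)/6-31G(d)//B3LYP-D3(BJ)/def2-SVP the barrier, counted from the separated molecules, moves by 0.3 kcal/mol: the two values count as about the same; both barriers are in electronic energy in the gas phase. With the next basis set, from B3LYP-D3(BJ)/def2-SVP to B3LYP-D3(BJ)/def2-TZVP//B3LYP-D3(BJ)/def2-SVP the barrier, counted from the separated molecules, rises by 3.9 kcal/mol; both barriers are in electronic energy in the gas phase. As for the dispersion term, at B3LYP-D3(BJ)/def2-SVP, in electronic energy, the D3(BJ) dispersion term lowers the barrier, counted from the separated molecules, by 9.5 kcal/mol. Two single points remain. Here from B3LYP-D3(BJ)/def2-SVP to M06-2X/6-31G(d)//B3LYP-D3(BJ)/def2-SVP the barrier, counted from the separated molecules, rises by 2.1 kcal/mol; both barriers are in electronic energy in the gas phase. Finally, from B3LYP-D3(BJ)/def2-SVP to M06-2X/6-311+G(d,p)//B3LYP-D3(BJ)/def2-SVP the barrier, counted from the separated molecules, rises by 3.5 kcal/mol; both barriers are in electronic energy in the gas phase.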